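`[CH:8]#[CH:6].FC(F)(F)c1ccc([S:9][OH:2])cc1`

Two bonds to make, C8-H2 and C6-S9, and one to break, O2-H2. Drawn out, the whole step is `[CH:8]#[CH:6].FC(F)(F)c1ccc([S:9][OH:2])cc1>>FC(F)(F)c1ccc([S@@:9]([CH:6]=[CH2:8])=[O:2])cc1`.

On the left, `[CH:8]#[CH:6]` has two carbons, C6 and C8, joined by a triple bond, each with one hydrogen of its own. The other partner, `[OH:2][S:9]c1ccc(C(F)(F)F)cc1`, is a benzene ring with sulfur S9 on one carbon and the trifluoromethyl group on the carbon opposite. S9 is bonded to O2, and O2 carries H2. Nothing links C6 or C8 to S9, O2 or H2 on the left. On the right stands `[CH2:8]=[CH:6][S@@:9](=[O:2])c1ccc(C(F)(F)F)cc1`. There S9 holds the ring, O2 and C6, and C8 holds the former H2 beside its own hydrogen. C8-C6 is drawn triple on the left and double on the right, and S9-O2 single on the left and double on the right. So H2 starts on O2 and ends on C8, and S9 ends bonded to C6. The trifluoromethyl group and the ring carbons take no part in the bonds that change as drawn. The atoms to keep an eye on are S9, O2, H2, C8 and C6.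

As drawn, from left to right, this step is a syn addition of a sulfenic acid to an alkyne over five centres, giving the vinyl sulfoxide.

Conventions for later reading: the level is B3LYP-D3(BJ)/def2-SVP in the gas phase and the energies are given in electronic energy, unless something else is named; a barrier is counted from the complex of the two partners. Also, bond orders are Wiberg bond orders in the IAO basis. The path runs in one stage.

The three bonds to watch are C8-H2, C6-S9 and O2-H2. Once 4% of the stretch of the path in which the bonds change lies behind, the electronic energy at B3LYP-D3(BJ)/def2-SVP in the gas phase has come to 5.8 kcal/mol above the complex of the two partners; C8-H2 measures 1.89 Å (bond order 0.07), C6-S9 measures 2.75 Å (0.07), O2-H2 measures 0.99 Å (0.78).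

How high does the path go? The calculation finds a 16.0 kcal/mol barrier in electronic energy above the complex of the two partners at B3LYP-D3(BJ)/def2-SVP in the gas phase, with a 19.6 kcal/mol barrier in electronic energy above the complex of the two partners at ωB97M-V/def2-TZVP//B3LYP-D3(BJ)/def2-SVP in the gas phase standing right beside it.

Where does the transition state lie? The transition state comes at 49% of the stretch of the path in which the bonds change. Is it early, central or late by the bond orders? Early or late is judged here by the bond orders: on average the three forming and breaking bonds have come 40% of their way at the transition state (early under 40%, late over 60%), which makes it central; the place on the way, in per cent of the stretch, is a second measure. How do O2-H2 and C8-H2 compare at the transition state? O2-H2 and C8-H2 are about equally far along at the transition state.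

Back to C8-H2, C6-S9 and O2-H2 once the top of the path is passed. Once 50% of the stretch of the path in which the bonds change lies behind, the electronic energy at B3LYP-D3(BJ)/def2-SVP in the gas phase has come to 15.9 kcal/mol above the complex of the two partners; C8-H2 measures 1.39 Å (bond order 0.42), C6-S9 measures 2.37 Å (0.41), O2-H2 measures 1.22 Å (0.46).

At 50% of that stretch the path is not yet at its end: the energy there lies 33.6 kcal/mol above the minimum at the product end of the path. Computed for the step is a reaction energy in electronic energy between the minima at the two ends of the path at B3LYP-D3(BJ)/def2-SVP in the gas phase that comes to -17.7 kcal/mol.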